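Start where the forecaster started: with a first thought on seeing two structures and nothing else. Here they are, with labels on the reacting atoms: `CC(=O)c1ccc([C:2]([O:1][CH2:8][CH:5]=[CH2:4])=[NH:7])cc1>>CC(=O)c1ccc([C:2](=[O:1])[NH:7][CH2:4][CH:5]=[CH2:8])cc1`. As drawn, from left to right, this step is a [3,3]-sigmatropic rearrangement of an allylic imidate to an amide (the Overman type).

What can you read off the drawing? On the left, C2 carries a double bond to N7 and a single bond to O1, and O1 is joined to C8. From C8 the chain runs to C5, and C5 carries a double bond to C4. Follow N7, C2, O1, C8, C5, C4 and you have six atoms in a row, with N7 and C4 as its two ends. On the right, N7-C4 is the new bond and O1-C8 is lost. N7-C2 drops to a single bond and C2-O1 rises to a double bond. In the allyl part, C5-C4 drops to a single bond and C8-C5 rises to a double bond.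

So what was that first thought? The forecaster thought that an amide carbonyl should be far more stable than an imidate. The forecaster concluded that so strong a driving force should push the transition state toward the reactant side, and that it should be early. The forecaster reasoned that the bonds should reorganize in concert, so both N7-C4 and O1-C8 should be long at the transition state. The forecaster judged that the barrier should be that of a thermal shift requiring heating. It guessed one figure for that barrier and one length for each of the two bonds.

Now to the calculation, and to energy. Unless something else is named, barriers are counted from the reactant at its lowest located minimum and given in free energy (low modes after Grimme, 1 atm), in the gas phase, at ωB97M-V/def2-TZVP//B3LYP-D3(BJ)/def2-SVP. Between the two ends it has a -16.6 kcal/mol reaction energy in free energy (low modes after Grimme, 1 atm) between the reactant and the product, each at its lowest located minimum at ωB97M-V/def2-TZVP//B3LYP-D3(BJ)/def2-SVP in the gas phase. And the pass between them, how high is that? The calculation gives a barrier of 39.9 kcal/mol in free energy (low modes after Grimme, 1 atm) above the reactant at its lowest located minimum at ωB97M-V/def2-TZVP//B3LYP-D3(BJ)/def2-SVP in the gas phase. The blind forecast of 30.0 kcal/mol for the barrier in free energy (low modes after Grimme, 1 atm) above the reactant at its lowest located minimum at ωB97M-V/def2-TZVP//B3LYP-D3(BJ)/def2-SVP in the gas phase came out 9.9 kcal/mol too low.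

What does the route look like? The path runs in one stage. At the transition state, the six atoms of the ring lie roughly as in the chair form of cyclohexane.

Take the new bond now. The path ends with N7-C4 at 1.45 Å at the product end of the path, and the optimised structure has N7-C4 at 2.14 Å at the transition state. The forecast of 2.20 Å for N7-C4 came out 0.06 Å too long, which counts as a hit.

And the bond that breaks? The path opens with O1-C8 at 1.43 Å at the reactant end of the path, and the saddle structure shows O1-C8 at 1.92 Å at the transition state. The forecast of 2.00 Å for O1-C8 came out 0.08 Å too long, which counts as a hit.

Where do the charges sit? The charges are IAO charges and the bond orders are of Wiberg's kind, in the IAO basis, at B3LYP-D3(BJ)/def2-SVP. The calculation sets a charge of -0.35 e on O1 at the reactant end of the path beside a charge of -0.44 e on O1 at the transition state. For the terminal carbon the pair is a charge of -0.28 e on C4 at the reactant end of the path and a charge of -0.15 e on C4 at the transition state. The nitrogen shows a charge of -0.44 e on N7 at the reactant end of the path and a charge of -0.44 e on N7 at the transition state.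

How far have the bonds come at the top of the pass? The structure shows N7-C4 with a bond order of 0.35 and O1-C8 with a bond order of 0.43. Elsewhere in the ring you find C2-O1 with a bond order of 1.33 and C8-C5 with a bond order of 1.40. Beside them stand N7-C2 with a bond order of 1.52 and C5-C4 with a bond order of 1.51. As a share of the whole change, N7-C4 has made 35% of its change in bond order, and O1-C8 has made 54% of its change in bond order. The two forming and breaking bonds have made 44% of their change in bond order on average, with a synchronicity of 0.79 at the transition state. The blind forecast that the transition state would be early does not hold: the transition state is central.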